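Two molecules stand at the start of both paths, `CCC/[CH:1]=[S+:2]/[O-:9]` and `[CH:7]#[C:3]C(F)(F)F`. In `CCC/[CH:1]=[S+:2]/[O-:9]`, a chain of three carbons sits on C1, C1 is double-bonded to S2, and S2 carries O9. S2 bears the positive formal charge and O9 the negative one. In `[CH:7]#[C:3]C(F)(F)F`, C3 bears the trifluoromethyl group, C7 bears a hydrogen, and a triple bond joins the two. C1 and O9 are the two ends that bond to the triple bond, one end to each of its carbons. A ring of five atoms closes, the triple bond ends as a double bond, and the carbon-sulfur double bond ends as a single bond.

The fork lies in the pairing. On the substituted carbon at oxygen path, O9-C3 and C1-C7 form, as in `CCC/[CH:1]=[S+:2]/[O-:9].FC(F)(F)[C:3]#[CH:7]>>CCC[C@@H:1]1[S:2][O:9][C:3](C(F)(F)F)=[CH:7]1`. On the substituted carbon at carbon path, O9-C7 and C1-C3 form, as in `CCC/[CH:1]=[S+:2]/[O-:9].FC(F)(F)[C:3]#[CH:7]>>CCC[C@@H:1]1[S:2][O:9][CH:7]=[C:3]1C(F)(F)F`. How long are the new bonds at each saddle point, how far have they come, and how high is each barrier?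

Take the substituted carbon at oxygen path. The reacting atoms form a ring of five atoms, and the optimised saddle point has lengths of 2.24 Å for C1-C7 and 2.13 Å for O9-C3 at the transition state of the substituted carbon at oxygen path. How far have these two bonds come? The bond orders are of Wiberg's kind, in the IAO basis, at B3LYP-D3(BJ)/def2-SVP, and on average the two forming bonds stand at 29% of their change in bond order at the transition state of the substituted carbon at oxygen path.

Now the other pairing, with the same ring of five reacting atoms. The optimised saddle point of the substituted carbon at carbon path has lengths of 2.34 Å for C1-C3 and 2.02 Å for O9-C7 at the transition state of the substituted carbon at carbon path. In bond order, on average the two forming bonds stand at 29% of their change in bond order. As for the two new bonds on this path, O9-C7 and C1-C3 are about equally far along at the transition state of the substituted carbon at carbon path.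

How high are the two saddle points? Both paths start from the same two molecules. Barriers are counted from the separated molecules; unless something else is named they are given in electronic energy, in the gas phase, at ωB97M-V/def2-TZVP//B3LYP-D3(BJ)/def2-SVP. In the calculation, going from the substituted carbon at oxygen path to the substituted carbon at carbon path lowers the barrier in electronic energy above the separated molecules at ωB97M-V/def2-TZVP//B3LYP-D3(BJ)/def2-SVP in the gas phase by 2.7 kcal/mol, from 18.8 kcal/mol to 16.1 kcal/mol.

With both barriers in place, the substituted carbon at carbon path is favoured over the substituted carbon at oxygen path, of the paths computed.

What sets the two transition states apart? One question is how far the bonds have come on average. The mean share of their change in bond order that the two forming bonds have made at the transition state of the substituted carbon at oxygen path, 29%, and that at the transition state of the substituted carbon at carbon path, 29%, are about the same.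

A second question is how evenly the two new bonds change within each saddle point. The synchronicity at the transition state of the substituted carbon at oxygen path, 0.88, is smaller than that at the transition state of the substituted carbon at carbon path, 0.97.

And where along its path does each saddle point stand? The transition state is early in both paths.

The two rings differ in the neighbour of the carbon with the trifluoromethyl group: O9 in `CCC[C@H:1]1[CH:7]=[C:3](C(F)(F)F)[O:9][S:2]1`, C1 in `CCC[C@@H]1SOC=C1C(F)(F)F`. How do these products compare in energy? For the two rings, the reaction energy in electronic energy between the separate, relaxed molecules of the two sides at ωB97M-V/def2-TZVP//B3LYP-D3(BJ)/def2-SVP in the gas phase on the substituted carbon at carbon path, -60.3 kcal/mol, is lower than that on the substituted carbon at oxygen path, -56.9 kcal/mol.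

And the barriers at the level of the geometries themselves? There, the barrier in electronic energy above the separated molecules at B3LYP-D3(BJ)/def2-SVP in the gas phase on the substituted carbon at carbon path, 5.4 kcal/mol, is lower than that on the substituted carbon at oxygen path, 9.1 kcal/mol.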